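Note to self, one step worth keeping: `C[c:1]1[cH:7][cH:3]c(=O)o[cH:2]1.CC(C)(C)[C:5]#[CH:4]>>CC(C)(C)[C:5]1=[CH:4][C@@H:3]2C(=O)O[C@H:2]1[C:1](C)=[CH:7]2`. First thought on seeing the structures: the forecaster reasoned that the tert-butyl group on C5 would resist close approach. The step drawn here, read from left to right, is a Diels-Alder reaction of a 2-pyrone with an alkyne. Partner A is `C[c:1]1[cH:7][cH:3]c(=O)o[cH:2]1`, which bears C1, C2, C3 and C7, and partner B is `[CH:4]#[C:5]C(C)(C)C`, which bears C4 and C5.

Reading partner A off the drawing: a ring runs through C1, C7, C3, the carbonyl carbon, the ring oxygen and C2. C1 carries the methyl group and is bonded to C2 and C7. C2 stands between C1 and the ring oxygen, and C3 is bonded to the carbonyl carbon. In partner B, C5 bears the tert-butyl group and C4 bears one hydrogen. Two bonds form, C3-C4 and C2-C5, and none breaks. The drawn product keeps the ester group as a bridge from C3 to C2, and a new ring runs through C2, C5, C4, C3, C7 and C1. That ring has a double bond between C4 and C5 and another between C1 and C7.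

The forecaster judged C2-C5 to be the less matched pairing of the two. It pictured C4 as a bare alkyne carbon meeting an open ring carbon at C3. It reasoned that C3-C4 should be considerably more advanced, and that the tert-butyl group would be the main cause of the difference. So C3-C4 was expected to be short at the transition state and C2-C5 long.

For the barrier the forecaster argued that the ring would have to give up its conjugation. It thought an unactivated alkyne would be a poor partner. It assumed that bringing two molecules together would add a further cost in free energy. The forecaster inferred its figure for the barrier from these three costs.

On position along the path the forecaster pictured forming bonds that would still be well stretched, with an alkyne that would already bend and ring carbons that would pyramidalize. It concluded that the transition state would be central.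

Now the calculation. Energies are given in free energy (low modes after Grimme, 1 atm) at ωB97M-V/def2-TZVP//B3LYP-D3(BJ)/def2-SVP in the gas phase, unless something else is named, and a barrier is counted from the separated molecules. The calculation gives a barrier in free energy (low modes after Grimme, 1 atm) above the separated molecules at ωB97M-V/def2-TZVP//B3LYP-D3(BJ)/def2-SVP in the gas phase that comes to 37.8 kcal/mol. The blind forecast of 36.0 kcal/mol for the barrier in free energy (low modes after Grimme, 1 atm) above the separated molecules at ωB97M-V/def2-TZVP//B3LYP-D3(BJ)/def2-SVP in the gas phase was 1.8 kcal/mol too low, which counts as a hit. For the step as a whole there is a reaction energy in free energy (low modes after Grimme, 1 atm) between the separate, relaxed molecules of the two sides at ωB97M-V/def2-TZVP//B3LYP-D3(BJ)/def2-SVP in the gas phase that comes to -22.8 kcal/mol.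

A look at the orbitals of the separate molecules comes next. Partner A has the HOMO of partner A at -6.5 eV at B3LYP-D3(BJ)/def2-SVP and the LUMO of partner A at -1.8 eV at B3LYP-D3(BJ)/def2-SVP. Partner B has the HOMO of partner B at -7.3 eV at B3LYP-D3(BJ)/def2-SVP and the LUMO of partner B at 1.3 eV at B3LYP-D3(BJ)/def2-SVP. Which pairing of orbitals lies closer? The gap from the HOMO of partner A to the LUMO of partner B at B3LYP-D3(BJ)/def2-SVP, 7.9 eV, is larger than the gap from the HOMO of partner B to the LUMO of partner A at B3LYP-D3(BJ)/def2-SVP, 5.5 eV.

On to the geometry of the saddle point. The optimised structure has C3-C4 measuring 2.23 Å at the transition state. The forecast of 2.15 Å for C3-C4 was 0.08 Å too short, which counts as a hit. For the other new bond the computed geometry shows C2-C5 measuring 2.27 Å. The forecast of 2.45 Å for C2-C5 was 0.18 Å too long. Side by side, C3-C4 at the transition state, 2.23 Å, is shorter than C2-C5, 2.27 Å. For scale, the path ends with C3-C4 measuring 1.53 Å at the product end of the path and C2-C5 measuring 1.53 Å.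

Bonding next. The bond orders are of Wiberg's kind, in the IAO basis and the charges are IAO charges, at B3LYP-D3(BJ)/def2-SVP. The two new bonds show a bond order of 0.33 for C3-C4 at the transition state and a bond order of 0.32 for C2-C5. The link between the alkyne carbons has a bond order of 2.46 for C4-C5. Around the ring of partner A the calculation has a bond order of 1.41 for C7-C1, a bond order of 1.41 for C3-C7 and a bond order of 1.37 for C1-C2.

Charge, briefly. Partner A carries a net charge of 0.00 e on partner A at the transition state and partner B a net charge of 0.00 e on partner B at the transition state. On the ring side the atom charge runs from -0.21 e on C3 at the reactant end of the path to -0.18 e on C3 at the transition state. On the alkyne side it runs from -0.25 e on C4 at the reactant end of the path to -0.22 e on C4 at the transition state.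

Last question: how the path runs and where the saddle point sits on it. The path has a single stage. Along the path C3-C4 and C2-C5 change together. C3-C4 and C2-C5 are about equally far along at the transition state. On average the two forming bonds stand at 33% of their change in bond order at the transition state. The blind forecast that the transition state would be central does not hold: this is an early transition state.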